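`C[C@@:8]1([CH:7]=O)[CH:9]=[CH:3][CH:4]=[C:1]1C1CC1`

Start with two bonds, C7-C1 and C7-C8, and find their atoms in the labelled reaction: `C[C@@:8]1([CH:7]=O)[CH:9]=[CH:3][CH:4]=[C:1]1C1CC1>>C[C:8]1=[CH:9][CH:3]=[CH:4][C@:1]1(C1CC1)[CH:7]=O`. As drawn, from left to right, this step is a [1,5]-sigmatropic shift of an acyl group around a cyclopentadiene ring.

Which of the two is made, and which is broken? C7-C1 forms and C7-C8 breaks. And what is C7? Read the left-hand structure and you will see the carbon of a formyl group, carrying one hydrogen and a doubly bonded oxygen. That formyl group is the acyl group of this step, and it keeps both of those partners in the right-hand structure as well.

Now walk round the reactant with me. It holds a five-membered ring of carbon atoms. C8 is the ring atom that has four single bonds: it carries a methyl group and the formyl group, and its neighbours in the ring are C9 and C1. From C9 the ring runs on through C3 and C4 to C1, with one double bond between C9 and C3 and another between C4 and C1. C9, C3 and C4 each carry one hydrogen. And C1? It carries a cyclopropyl group, and it is bonded directly to C8. So the formyl group travels from one ring atom to its immediate neighbour: it leaves a carbon that bears a methyl group and arrives at a carbon that bears a cyclopropyl group.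

What does the ring do meanwhile? Follow the right-hand structure. C8-C9 rises to a double bond, and C4-C3 rises to a double bond. C1-C4 drops to a single bond, and C3-C9 drops to a single bond. C1 and C8 stay bonded to each other, and the ring stays five-membered. The methyl group remains on C8 and the cyclopropyl group remains on C1.

What does the product look like, then? Now C1 is the ring atom with four single bonds, carrying the cyclopropyl group and the formyl group, while C8 carries the methyl group and has a double bond to C9. Both structures hold the same atoms, joined differently, and each has one ring carbon with four different groups on it: C8 on the left, C1 on the right.

Counted from the minimum at the reactant end of the path, the energies are electronic, at B3LYP-D3(BJ)/def2-SVP in the gas phase; how far a bond has come is measured by the share made of its change in Wiberg bond order from end to end of the path. The step has a barrier of 14.1 kcal/mol and a reaction energy of +1.1 kcal/mol. At the saddle point C7-C1 measures 1.88 Å (bond order 0.44) and C7-C8 measures 1.88 Å (bond order 0.43). On the mean the two forming and breaking bonds have come 50% of their way at the saddle point; the 97 steps of its class computed alike show a median of 50%, eight of ten between 48% and 52%: this step lies inside that span. These steps split at their median reaction energy, -1.7 kcal/mol: the half with the lower reaction energies has its saddle points at a median of 49%, the other half at 50%: within a point of each other: in this class the two halves do not part; this step is of the half with the higher reaction energies. Beside two other classes computed alike, from the most downhill on, each with its median reaction energy and the median of how far the bonds have come at its saddle points: a 1,3-dipolar cycloaddition of a nitrone to an alkyne, 228 steps: -43.2 kcal/mol, 31%; a Diels-Alder reaction of a 2-pyrone with an alkene, 32 steps: -13.6 kcal/mol, 40%; this step's class, 97 steps: -1.7 kcal/mol, 50%. In this step's class the bonds have come within 2 points of the class's median in eight of ten or more of the steps: so much to allow for on a next step of the class. At the more reliable ωB97M-V/def2-TZVP the median reaction energy for the Diels-Alder reaction of a 2-pyrone with an alkene would be about -21 kcal/mol in place of -13.6 kcal/mol.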